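A: Take `C[C:7]1([CH2:5][CH3:12])[N:1]=[N:2]1>>C[C:7]1=[N:1][NH:2]1.[CH2:12]=[CH2:5]` as the first reaction and `C=[CH:4][NH:3][C:9](=O)[NH:13]C>>C=[CH:4][NH:13]C.O=[C:9]=[NH:3]` as the second reaction.

B: Start with the left side of the first reaction, at the ring carbon C7.

A: One molecule goes in. Its ring has three atoms: the carbon C7 and the two nitrogens N1 and N2, with a double bond between the nitrogens. C7 is the one carbon of the ring, and it bears two groups outside it, a methyl group and an ethyl group. The ethyl group is attached through its methylene carbon C5, and its terminal methyl carbon is C12. One hydrogen on C12 will be called H12, after its carbon. There are six heavy atoms in all, and the molecule has no formal charge.

B: Follow H12 from C12 and say where it ends.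

A: It ends on N2. N2-H12 forms and C12-H12 breaks, and the hydrogen passes from the terminal carbon of the ethyl group to a ring nitrogen. C7-C5 breaks as well, and the ring carbon parts from the ethyl group. One bond forms, then, and two break. N2 goes from two neighbours to three, and C7 from four neighbours to three.

B: Take C5-C12, C7-N1 and N1-N2 next.

A: C5-C12 rises to a double bond, and the two carbons of the old ethyl group leave as ethene. C7-N1 rises to a double bond and N1-N2 drops to a single bond. The double bond of the ring has moved from the two nitrogens to C7 and N1. C7 keeps its methyl group and its link to N2. At the end there are two molecules: ethene, and a ring of three atoms that bears a methyl group on C7 and a hydrogen on N2.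

B: The methyl group on C7, C5 and C12 give eight bonds to hydrogen on the left; the right side has eight too, with N2-H12 among them.

A: The level is ωB97M-V/def2-TZVP on geometries from B3LYP-D3(BJ)/def2-SVP in the gas phase throughout; each barrier is counted from the minimum at the reactant end of the path. Temperature 298.15 K; zero-point and thermal terms from a frequency calculation at B3LYP-D3(BJ)/def2-SVP. The first reaction's barrier in kcal/mol: electronic energy 73.3; with zero-point energy 70.4; enthalpy 70.1; free energy (harmonic, 1 atm) 71.1; free energy (low modes after Grimme, 1 M) 70.7.

B: Now the second reaction, at the carbonyl carbon C9.

A: One molecule goes in here too, again with no formal charge, and it has seven heavy atoms. It is a urea: C9 bears the carbonyl oxygen and the two nitrogens N3 and N13. N3 has a hydrogen and a vinyl group, attached through the inner vinyl carbon C4. N13 has a hydrogen and a methyl group. There is no ring anywhere in the drawing.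

B: The right side shows the vinyl group on N13. Name the bonds around C4 and C9.

A: N3-C4 breaks and N13-C4 forms, and the vinyl group passes from N3 to N13. N13-C9 breaks as well, and N3-C9 rises to a double bond. One bond forms here and two break. The transition state has the reacting atoms in a ring of four atoms, C4, N3, C9 and N13.

B: Now the two products, with the oxygen still on C9.

A: Two molecules come out. In one, N13 bears the vinyl group, its methyl group and its hydrogen, and the carbonyl group has gone from it. In the other, C9 stands between the oxygen and N3, with a double bond to each, and N3 has kept its hydrogen. C9 goes from three neighbours to two. Every hydrogen stays on the atom that bore it at the start, and the terminal methylene of the vinyl group is untouched.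

B: The labels stop at four heavy atoms: C4, N3, C9 and N13.

A: The barrier of the second reaction, kind by kind, in kcal/mol: 68.3 (electronic energy), 66.3 (with zero-point energy), 65.9 (enthalpy), 67.2 (free energy, harmonic, 1 atm), 67.0 (free energy, low modes after Grimme, 1 M).

B: Now both drawings beside each other, the ring with its ethyl group against the carbonyl group with its two nitrogens.

A: They are alike in outline: one neutral molecule goes in, two come out, one bond forms and two break. In the first reaction a hydrogen moves from carbon to nitrogen and a fragment of two carbons leaves; in the second reaction a vinyl group moves from one nitrogen to the other and a fragment of three heavy atoms leaves. The ring of three atoms is there on both sides of the first reaction, and the second reaction has no drawn ring on either side.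

B: The carbonyl oxygen has no partner in the ring compound, and the two nitrogens are bonded to each other in the first reaction and linked through a carbonyl carbon in the second.

A: Each left side has one molecule. From 1 atm to 1 M neither free-energy barrier moves: in each reaction one species becomes one saddle point. The low modes' treatment after Grimme moves the first reaction's barrier by -0.4 and the second's by -0.2 kcal/mol in the last step, apart from the standard state.

B: Back to the moving hydrogen and the moving vinyl group.

A: Read across the two drawings: one or more of the bonds that form or break in the first reaction end at a hydrogen atom, in the second reaction none does; both start from one molecule and end as more than one; the two are paired because their electronic barriers lie within 5.0 kcal/mol, their heavy atoms within three, they share no molecule and are not of one class. In electronic energy the first reaction's barrier is the higher by 5.0 kcal/mol, in free energy (low modes after Grimme, 1 M) by 3.7 kcal/mol: the gap has shrunk by 1.3 kcal/mol. Zero-point energy gives -0.9, the step to enthalpy +0.1, the step to free energy -0.3 and the last step -0.2 kcal/mol to the first reaction's barrier less the second's: in sum -1.3 kcal/mol, from +5.0 kcal/mol in electronic energy to +3.7 kcal/mol in free energy (low modes after Grimme, 1 M); a plus raises the first reaction's barrier against the second's. Of the four steps zero-point energy moves the gap most; in 81 of every 100 pairs of this kind (a hydrogen at the changing bonds in one reaction alone; both from one molecule to more than one) drawn as this one is, computed alike, in which one step leads at all, the same step leads. With zero-point energy the first reaction's barrier changes by -2.9 and the second reaction's by -2.0 kcal/mol: the lower step, by 0.9 kcal/mol, is the first reaction's.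

B: C12-H12 lies in the terminal methyl group of the ethyl group on ring carbon C7.

A: In the optimised structures, above 2,500 cm-1 the first reaction has eight modes in the reactant and seven at the saddle point, the second eight and eight; in both the first count equals the number of bonds to hydrogen atoms; the first reaction has one such mode fewer at its saddle point and one bond to hydrogen that breaks, C12-H12; the second reaction has none fewer and none that breaks. With the stretches of the bonds to hydrogen on one side and everything else on the other, of the two zero-point steps the modes above 2,500 cm-1 give -3.7 in the first reaction and -0.2 kcal/mol in the second, 3.5 kcal/mol apart, the lower in the first reaction; all other modes together give +0.8 in the first and -1.8 kcal/mol in the second. Back to the ethyl-bearing ring and the vinyl compound: in this pair, as in 82 of 100 of its kind, the lower zero-point step is that of the reaction with a hydrogen among the atoms whose bonds form or break; here every pair of the kind is counted, whichever step leads, and only the two zero-point steps are compared. The modes above 2,500 cm-1 are the stretches of the bonds to hydrogen; in the first reaction the hydrogen whose bond breaks has no such stretch at the saddle point, and that stretch's zero-point energy comes off the barrier; all other modes together take back 2.6 kcal/mol of the 3.5 kcal/mol that the modes above 2,500 cm-1 put between the two zero-point steps.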